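In `C1CC1/[CH:7]=[CH:4]/[CH:1]=[CH2:8].CC(=O)OC[CH:6]=[O:3]>>CC(=O)OC[C@@H:6]1[C@@H:7](C2CC2)[CH:4]=[CH:1][CH2:8][O:3]1` a cyclopropyl ring sits on C7, one end of the diene, and the other end, C8, is a bare methylene end. Between them lie C4 and C1, each carrying one hydrogen. The partner is an aldehyde: C6 is double-bonded to O3, carries one hydrogen and bears the acetoxymethyl group. The step drawn here, read from left to right, is a hetero-Diels-Alder reaction of a diene with a heterodienophile. Two bonds form, C7-C6 and C8-O3, and each joins one end of the diene to one end of the carbon-oxygen double bond. C6-O3 drops to a single bond. C7-C4 drops to a single bond, C1-C8 drops to a single bond, and C4-C1 rises to a double bond. The drawn product is a ring of six atoms, C6, C7, C4, C1, C8 and O3, with the cyclopropyl ring on C7 and the acetoxymethyl group on C6. At the transition state the reacting atoms form a ring of six atoms, and with the acetoxymethyl group as reference the arrangement is exo.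

How high is the barrier of this saddle point, in which kind of energy, and counted from where? The setting, unless another is named: electronic energy, ωB97M-V/def2-TZVP//B3LYP-D3(BJ)/def2-SVP, the gas phase, with a barrier measured from the separated molecules. The calculation assigns the step a 28.5 kcal/mol barrier at ωB97M-V/def2-TZVP//B3LYP-D3(BJ)/def2-SVP in the gas phase, in electronic energy, above the separated molecules. Zero-point energy is the energy that vibrations keep even in their lowest quantum state. With this term included, the step has a 30.9 kcal/mol barrier at ωB97M-V/def2-TZVP//B3LYP-D3(BJ)/def2-SVP in the gas phase, in electronic energy with zero-point energy, above the separated molecules. The next kind of energy is enthalpy, which brings a 29.9 kcal/mol barrier at ωB97M-V/def2-TZVP//B3LYP-D3(BJ)/def2-SVP in the gas phase, in enthalpy, above the separated molecules. Free energy comes next, with a 44.4 kcal/mol barrier at ωB97M-V/def2-TZVP//B3LYP-D3(BJ)/def2-SVP in the gas phase, in free energy (harmonic, 1 atm), above the separated molecules. A separate treatment of the low modes gives a 45.4 kcal/mol barrier at ωB97M-V/def2-TZVP//B3LYP-D3(BJ)/def2-SVP in the gas phase, in free energy (low modes after Grimme, 1 atm), above the separated molecules. A switch of standard state gives a 42.5 kcal/mol barrier at ωB97M-V/def2-TZVP//B3LYP-D3(BJ)/def2-SVP in the gas phase, in free energy (harmonic, 1 M), above the separated molecules. With both the low-mode treatment and that standard state, the step has a 43.5 kcal/mol barrier at ωB97M-V/def2-TZVP//B3LYP-D3(BJ)/def2-SVP in the gas phase, in free energy (low modes after Grimme, 1 M), above the separated molecules.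

From where is the count to start? The two partners also form a complex, which offers a second zero. Counting from it, the calculation arrives at a 29.7 kcal/mol barrier at ωB97M-V/def2-TZVP//B3LYP-D3(BJ)/def2-SVP in the gas phase, in electronic energy, above the complex of the two partners. The same complex as zero yields a 36.1 kcal/mol barrier at ωB97M-V/def2-TZVP//B3LYP-D3(BJ)/def2-SVP in the gas phase, in free energy (harmonic, 1 M), above the complex of the two partners. Counted from the complex of the two partners the barrier in electronic energy at B3LYP-D3(BJ)/def2-SVP in the gas phase is 2.0 kcal/mol higher than counted from the separated molecules. One caution: in a basis of this size each partner borrows the other's basis functions once the two are close, which lowers the complex and the transition state by a few kcal/mol against the separated molecules (basis-set superposition).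

Where does the step lead? The path has a -21.8 kcal/mol reaction energy at B3LYP-D3(BJ)/def2-SVP in the gas phase, in electronic energy, between the minima at the two ends of the path. The step has a -23.5 kcal/mol reaction energy at ωB97M-V/def2-TZVP//B3LYP-D3(BJ)/def2-SVP in the gas phase, in electronic energy, between the minima at the two ends of the path.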